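In the step `COC(=O)[N:8]=[N+:6]=[N-:2].CCOC[C:3]#[CH:1]>>CCOC[c:3]1[n:8](C(=O)OC)[n:6][n:2][cH:1]1`, which atoms of the two molecules become bonded, and what stands on each side of the step?

In the azide `COC(=O)[N:8]=[N+:6]=[N-:2]`, N8 carries a methoxycarbonyl group through its carbonyl carbon, the neighbouring N6 bears a formal positive charge, and the terminal N2 bears a formal negative charge. In the alkyne `[CH:1]#[C:3]COCC`, C3 carries an ethoxymethyl group and the terminal C1 carries one hydrogen. As drawn, from left to right, this step is a 1,3-dipolar cycloaddition of an azide to an alkyne.

The product `CCOC[c:3]1[cH:1][n:2][n:6][n:8]1C(=O)OC` is one molecule, a triazole: a ring of five atoms, with two carbons and three nitrogens in a row. Every atom of both reactants stands in it. The formal charges of N6 and N2 have no counterpart on the product side. Two bonds are new: N8-C3, which places the methoxycarbonyl group and the ethoxymethyl group on neighbouring ring atoms, and N2-C1, which joins the ring carbon bearing the hydrogen to the nitrogen N2. N8-N6 and N6-N2, drawn double in the azide, are ring bonds of the triazole, and C3-C1, drawn triple in the alkyne, is the ring bond between its two carbons.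

One set of geometries, optimised at B3LYP-D3(BJ)/def2-SVP, serves both levels; a reaction energy is the difference between the separate, relaxed molecules of the two sides; the comparison is of electronic energies in the gas phase. This step's reaction energy reads -68.1 kcal/mol at B3LYP-D3(BJ)/def2-SVP and -59.2 kcal/mol at B3LYP-D3(BJ)/def2-TZVP, a shift of +8.9 kcal/mol. Among the 427 steps counted for this class, the same change of level shifts the reaction energy by +8.2 kcal/mol in the median, by +7.1 kcal/mol to +9.3 kcal/mol in eight of ten; among those counted, this step lies inside that span. For a further step of this class, add 8.2 kcal/mol to its reaction energy at B3LYP-D3(BJ)/def2-SVP to estimate the one at B3LYP-D3(BJ)/def2-TZVP, give or take 1.1 kcal/mol (how far that span reaches from its median); it is the shift's spread that the margin measures: how near either level comes to the true value is another matter. For this step the rule yields -68.1 kcal/mol plus 8.2 kcal/mol, that is -59.9 kcal/mol, against -59.2 kcal/mol at B3LYP-D3(BJ)/def2-TZVP, 0.7 kcal/mol away, inside the margin.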